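`C[NH:7][CH:9](C)[NH2:6].[H]/[N:4]=[N:1]\N`

On seeing the two structures, the forecaster pictured a single transfer of two groups across a nitrogen-nitrogen double bond. The bonds that change can be read from the drawings. The amino nitrogen N6 leaves C9, and the C9-N6 bond breaks. N6 attaches to N1, and the N1-N6 bond forms. The hydrogen H7 leaves N7, where the N7-H7 bond breaks, and the N4-H7 bond forms. The six atoms N7, C9, N6, N1, N4 and H7 make up the ring of the reacting atoms. On the carbon side the C9-N7 bond becomes double and an imine remains; on the other side, where the N1-N4 bond becomes single, stands a nitrogen that carries three amino groups.

The forecaster reasoned that the imine would supply the drive on the carbon side. It reasoned that the other side would gain little, because a double bond between nitrogens is given up for a single one and an N-H bond. The forecaster thought that the bond to N1 would be weak, joining atoms that both carry lone pairs, and that repulsion between those pairs would have to be overcome. Because the bond made was thought to be weaker than the bond broken, the transition state was expected to be late. The bond between carbon and the amino nitrogen should then be largely severed at the saddle point. The hydrogen was expected to lie beyond the midpoint of its transfer, with its old bond to nitrogen stretched beyond a normal length. For the barrier the forecaster expected a high value, of the kind it thought usual for transfers onto an unactivated double bond between nitrogens.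

Before the computed results, the names need fixing: partner A is `C[NH:7][CH:9](C)[NH2:6]`, which bears H7, N6, N7 and C9, and partner B is `[H]/[N:4]=[N:1]\N`, which bears N1 and N4. The geometry comes next, beginning with the hydrogen. The optimised path starts with N7-H7 measuring 1.02 Å at the reactant end of the path, and the saddle point has N7-H7 measuring 1.21 Å at the transition state. The forecast of 1.30 Å for N7-H7 was 0.09 Å too long, which counts as a hit. At the receiving nitrogen the same structure shows N4-H7 measuring 1.42 Å, set against N4-H7 measuring 1.03 Å at the product end of the path. At the saddle point the hydrogen is still nearer N7 than N4, so the guess that it would lie beyond the midpoint of its transfer does not hold. The bond from carbon to the amino group is the other one being given up. In the calculation it appears as C9-N6 measuring 1.49 Å at the reactant end of the path and then as C9-N6 measuring 1.78 Å at the transition state. On this distance, the forecast of 2.05 Å for C9-N6 was 0.27 Å too long. Its counterpart on partner B is N1-N6 measuring 1.50 Å, to be read beside N1-N6 measuring 1.42 Å at the product end of the path.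

How far each bond has come is a matter of bond orders, and a convention applies: by bond order is meant the Wiberg bond order in the IAO basis, by charge the IAO charge, at B3LYP-D3(BJ)/def2-SVP. For the two bonds being made, the bond order of N4-H7 at the transition state, 0.38, is smaller than that of N1-N6, 0.88. For the two being given up, the bond order of N7-H7 at the transition state, 0.53, is smaller than that of C9-N6, 0.59. In terms of progress, N1-N6 stands at 87% of its change in bond order at the transition state, whereas C9-N6 stands at 38% of its change in bond order. For the hydrogen, N7-H7 and N4-H7 are about equally far along at the transition state. On average the four forming and breaking bonds stand at 53% of their change in bond order at the transition state. As to where the saddle point lies along the path, the blind forecast that the transition state would be late does not hold: the transition state is central.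

The energies remain, and they too need a convention: unless something else is named, an energy here is an electronic energy at ωB97M-V/def2-TZVP on geometries from B3LYP-D3(BJ)/def2-SVP in the gas phase, and a barrier is counted from the separated molecules. The cost can be divided between the two molecules at the level of the geometry: the 35.1 kcal/mol of electronic energy to distort partner A, the 46.0 kcal/mol of electronic energy to distort partner B and the electronic interaction energy of -25.6 kcal/mol between them add up to the barrier of 55.5 kcal/mol in electronic energy above the separated molecules at B3LYP-D3(BJ)/def2-SVP in the gas phase. The reaction as a whole shows a reaction energy in electronic energy between the separate, relaxed molecules of the two sides at ωB97M-V/def2-TZVP//B3LYP-D3(BJ)/def2-SVP in the gas phase that comes to 23.5 kcal/mol. The height of the saddle point is then a barrier in electronic energy above the separated molecules at ωB97M-V/def2-TZVP//B3LYP-D3(BJ)/def2-SVP in the gas phase that comes to 61.9 kcal/mol. The blind forecast of 41.0 kcal/mol for the barrier in electronic energy above the separated molecules at ωB97M-V/def2-TZVP//B3LYP-D3(BJ)/def2-SVP in the gas phase was 20.9 kcal/mol too low.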